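The forecaster could see the structures and the bonds that change, but it could see no number from the calculation. I start where it started, with the drawing. The reaction as drawn is `CC(=O)N[CH:8]=[CH2:3].Fc1c(F)c(F)c([C:2](=[O:4])[O:10][OH:1])c(F)c1F>>CC(=O)N[C@H:8]1[CH2:3][O:1]1.Fc1c(F)c(F)c([C:2]([OH:4])=[O:10])c(F)c1F`. As drawn, from left to right, this step is an epoxidation of an alkene by a peracid (the Prilezhaev reaction). Partner A is `[CH2:3]=[CH:8]NC(C)=O`, which bears C3 and C8, and partner B is `[O:4]=[C:2]([O:10][OH:1])c1c(F)c(F)c(F)c(F)c1F`, which bears O1, C2, O4, H1 and O10.

In partner A the double bond runs from C8, which carries the amide nitrogen, to the terminal carbon C3. In partner B the carbonyl carbon C2 carries the ring with its five fluorines, the double-bonded oxygen O4 and the oxygen O10. O10 is joined to O1, and O1 holds H1. Reading across the arrow, three bonds form: C3-O1, C8-O1 and H1-O4. Two bonds break: O1-H1 and O1-O10. On the product side O1 sits on both alkene carbons, and H1 has moved onto O4, which leaves a carboxylic acid.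

The forecaster reasoned that the amide nitrogen would feed the double bond and make C3 the richer end. It expected O1 to approach C3 first. The forecaster reasoned that the five fluorines would weaken the oxygen-oxygen bond and make O1 a stronger electrophile. Both effects should ease the climb to the transition state. The forecaster expected the forming C3-O1 bond to be long at that point. It expected H1 to have moved only slightly from O1, and that the proton transfer should trail the stretching of the oxygen-oxygen bond. The forecaster judged that a strongly exothermic step should reach its transition state early.

Now for the calculation, beginning with the geometry of the saddle point, and first with the contact between the peracid oxygen and the terminal carbon. The optimised structure has a C3-O1 distance of 2.03 Å at the transition state. The forecast of 1.97 Å for C3-O1 was 0.06 Å too short, which counts as a hit.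

Next comes the proton, where the thing to check is how tightly H1 still sits on O1. The path opens with an O1-H1 distance of 0.99 Å at the reactant end of the path, and the saddle point has an O1-H1 distance of 1.00 Å at the transition state. The forecast of 1.04 Å for O1-H1 was 0.04 Å too long, which counts as a hit.

The remaining contacts fill in the picture of the saddle point, which shows a C8-O1 distance of 2.39 Å and an H1-O4 distance of 1.74 Å. For the peroxide link, the path opens with an O1-O10 distance of 1.43 Å at the reactant end of the path, and the saddle point has an O1-O10 distance of 1.80 Å at the transition state.

Lengths alone leave open how far each bond has travelled, and bond orders are the handier measure for that. Charges are IAO charges and bond orders are Wiberg bond orders in the IAO basis. For the peroxide link, O1-O10 has covered 45% of the way to its product bond order at the transition state. Of the new bonds to O1, C3-O1 has covered 36% of the way to its product bond order, and C8-O1 has covered 16% of the way to its product bond order. On the proton's side, H1-O4 has covered 7% of the way to its product bond order, and O1-H1 has covered 4% of the way to its product bond order. On average the several forming and breaking bonds stand at 22% of their change in bond order. The same structure has a synchronicity of 0.56 at the transition state. The blind forecast that the transition state would be early holds: the transition state is early.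

What about the shape of the whole passage from reactants to products? The path runs in two stages through a single transition state, with no minimum between them. As for the sequence of events, along the path C3-O1 changes before C8-O1, and along the path H1-O4 and O1-H1 change together.

That leaves the height of the climb, the question a synthetic chemist asks at the outset. Barriers are counted from the separated molecules; unless something else is named they are given in electronic energy, in the gas phase, at B3LYP-D3(BJ)/def2-SVP. Rescoring the same structures brings an 18.0 kcal/mol barrier in electronic energy above the separated molecules at ωB97M-V/def2-TZVP//B3LYP-D3(BJ)/def2-SVP in the gas phase. A second rescoring brings an 11.6 kcal/mol barrier in electronic energy above the separated molecules at PBE0-D3(BJ)/def2-TZVP//B3LYP-D3(BJ)/def2-SVP in the gas phase. A third brings an 8.5 kcal/mol barrier in electronic energy above the separated molecules at B3LYP/6-31G(d)//B3LYP-D3(BJ)/def2-SVP in the gas phase. Back on the original energies, the barrier can be split between the partners and their contact: the 2.0 kcal/mol of electronic energy to distort partner A, the 22.7 kcal/mol of electronic energy to distort partner B and the electronic interaction energy of -17.4 kcal/mol between them add up to the barrier of 7.3 kcal/mol in electronic energy above the separated molecules at B3LYP-D3(BJ)/def2-SVP in the gas phase. The blind forecast of 11.0 kcal/mol for the barrier in electronic energy above the separated molecules at B3LYP-D3(BJ)/def2-SVP in the gas phase was 3.7 kcal/mol too high.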